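A ring of five reacting atoms at the saddle point holds every bond change in this reaction: `CCC/[C:5](C)=[S+:1]/[O-:8].c1ccc([C:6]#[CH:2])nc1>>CCC[C@:5]1(C)[S:1][O:8][CH:2]=[C:6]1c1ccccn1`. The step drawn here, read from left to right, is a 1,3-dipolar cycloaddition of a sulfine (a thiocarbonyl oxide) to an alkyne.

The sulfine `CCC/[C:5](C)=[S+:1]/[O-:8]` brings a chain of three reacting atoms: C5, S1 and O8. C5 is a carbon with two alkyl groups, a methyl and a propyl, and it has no hydrogen. It is double-bonded to S1. S1 bears a formal positive charge and is singly bonded to O8, which bears a formal negative charge. As drawn, O8 stands on the methyl side of that double bond, across from the propyl group.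

The alkyne `[CH:2]#[C:6]c1ccccn1` brings two reacting atoms, C2 and C6, joined by a triple bond. C2 is the terminal carbon and bears a hydrogen. C6 bears a pyridine ring, attached through the ring carbon next to the ring nitrogen. The pyridine nitrogen is outside the five reacting atoms.

Two bonds form, each joining an end of the sulfine chain to an end of the alkyne. C5-C6 forms, tying the alkyl-bearing carbon to the alkyne carbon with the pyridine ring. O8-C2 forms, tying the oxygen to the alkyne carbon with the hydrogen. C5-S1 drops to a single bond. C6-C2 drops to a double bond. S1-O8 is drawn as a single bond on both sides of the arrow.

The product `CCC[C@:5]1(C)[S:1][O:8][CH:2]=[C:6]1c1ccccn1` is a five-membered ring of one sulfur, one oxygen and three carbons, and it carries no formal charges. Its ring double bond has the hydrogen at one end and the pyridine ring at the other. C5 is a new stereocentre, bearing the methyl group, the propyl group, S1 and C6, and it is drawn as one single hand.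

In this class two molecules meet at the saddle point; level, geometries and harmonic frequencies: B3LYP-D3(BJ)/def2-SVP; ideal gases, 298.15 K, 1 atm each; barriers count from the separated molecules. Added here are the changes in zero-point energy and thermal enthalpy and the entropy term, which is minus the temperature times the change in entropy. A correction of +14.5 kcal/mol leads from 9.0 kcal/mol in electronic energy to 23.5 kcal/mol in free energy. Two molecules become one unit at the saddle point, so free motion turns into vibration: the entropy term alone comes to +14.1 kcal/mol. 615 reactions counted for the class: a median correction of +13.8 kcal/mol, four in five between +12.6 kcal/mol and +15.3 kcal/mol; here it lies inside that range. What to try on a further reaction of the class: add 13.8 kcal/mol, allow a margin of 1.5 kcal/mol; at least four cases in five stayed inside that. Here: 9.0 kcal/mol plus 13.8 kcal/mol makes 22.8 kcal/mol, against 23.5 kcal/mol computed: 0.7 kcal/mol apart, inside the margin.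

How often such an estimate holds was counted on some computed cases of the class; for further cases it may hold less often.

The def2-SVP basis is too small for the bonds of oxidised sulfur. With the geometries unchanged, a better level, ωB97M-V/def2-TZVP, gives this step an electronic barrier of 20.8 kcal/mol.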